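`[O+:1]([O-:8])=[CH2:2].CCO[CH:4]=[O:6]`

The bonds change inside a ring of five atoms: O1, C2, O6, C4 and O8. To name the players, partner A is `[CH2:2]=[O+:1][O-:8]`, which bears O1, C2 and O8, and partner B is `CCO[CH:4]=[O:6]`, which bears C4 and O6. In partner A the methylene carbon C2 is drawn doubly bonded to the positive O1, which carries the negative O8. In partner B the carbonyl carbon C4 bears a hydrogen and an ethoxy group, and O6 is its carbonyl oxygen. Two new bonds, C2-O6 and O8-C4, have to form to close the product ring `CCO[C@H:4]1[O:6][CH2:2][O:1][O:8]1`. As drawn, C2-O1 drops to a single bond, and O6-C4 drops to a single bond as well.

How close have the two ends come at the saddle point? In the optimised structure, C2-O6 at the transition state, 2.06 Å, is shorter than O8-C4, 2.15 Å. For scale, the finished ring has C2-O6 measuring 1.41 Å at the product end of the path and O8-C4 measuring 1.44 Å.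

Does a difference in length mean a difference in bonding? A word on definitions: bond orders are Wiberg bond orders in the IAO basis and charges are IAO charges, at B3LYP-D3(BJ)/def2-SVP. By that yardstick, at the transition state, O8-C4 and C2-O6 are about equally far along, and the two forming bonds have made 26% of their change in bond order on average at the transition state. On its place along the route, this is an early transition state.

What does it cost to bend each molecule into shape, and what comes back? The convention for energies: the level is ωB97M-V/def2-TZVP//B3LYP-D3(BJ)/def2-SVP in the gas phase and the energies are given in electronic energy, unless something else is named; a barrier is counted from the separated molecules. On the cost side, the electronic distortion energy of partner A at B3LYP-D3(BJ)/def2-SVP in the gas phase, 7.2 kcal/mol, is larger than that of partner B, 5.3 kcal/mol. Set against this, the calculation finds an electronic interaction energy of -18.5 kcal/mol between the two distorted partners at the transition state at B3LYP-D3(BJ)/def2-SVP in the gas phase.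

How high is the climb, then? The computed answer is a barrier in electronic energy above the separated molecules at ωB97M-V/def2-TZVP//B3LYP-D3(BJ)/def2-SVP in the gas phase that comes to -5.3 kcal/mol. How does that figure depend on the method chosen? In this test, keeping the structures of the saddle point and of the minima on both sides as B3LYP-D3(BJ)/def2-SVP gave them, the barrier in electronic energy above the separated molecules in the gas phase is -6.1 kcal/mol at B3LYP-D3(BJ)/def2-SVP, -4.5 kcal/mol at M06-2X/def2-TZVP, -4.7 kcal/mol at ωB97X-D/def2-SVP, -1.9 kcal/mol at ωB97X-D/def2-TZVP and -5.3 kcal/mol at ωB97M-V/def2-TZVP.

Where does the step end? Ring closure comes with a reaction energy in electronic energy between the separate, relaxed molecules of the two sides at ωB97M-V/def2-TZVP//B3LYP-D3(BJ)/def2-SVP in the gas phase that comes to -45.9 kcal/mol.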